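The question: which bonds change in the step `CC[C:5](C)=[C:7]=O.O=[C:3]=[CH:2]C(F)(F)F>>CC[C@:5]1(C)[C:7](=O)[C@@H:2](C(F)(F)F)[C:3]1=O`, and how high is its barrier?

In `CC[C:5](C)=[C:7]=O`, C5 carries an ethyl group and a methyl group and no hydrogen; it is doubly bonded to C7, which is doubly bonded to oxygen. In `O=[C:3]=[CH:2]C(F)(F)F`, C2 carries one hydrogen and a trifluoromethyl group; it is doubly bonded to C3, which is doubly bonded to oxygen. As drawn, from left to right, this step is a [2+2] cycloaddition of two ketenes to a cyclobutane-1,3-dione.

C7 and C3 are the central carbons of the two ketenes: each has only two neighbours, a carbon and an oxygen, and bears no substituent. C5 and C2 are the substituted end carbons. The labels in the product pair an end carbon of one molecule with the central carbon of the other. C5-C3 forms between the carbon bearing the ethyl and methyl groups and the central carbon of the other ketene. C7-C2 forms between the remaining central carbon and the carbon bearing the trifluoromethyl group. Neither new bond involves an oxygen, and each oxygen keeps its double bond to carbon. C5-C7 drops to a single bond, and C2-C3 drops to a single bond. No atom leaves either molecule.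

What is new in the product is a four-membered carbon ring, which runs C5, C7, C2, C3 and back to C5, with a carbonyl group at C7 and at C3. C5 now bears the ethyl group, the methyl group and both carbonyl carbons; C2 bears its hydrogen, the trifluoromethyl group and the same two carbonyl carbons. Both are stereocentres as drawn.

The geometries come from B3LYP-D3(BJ)/def2-SVP; the barriers, electronic energies in the gas phase, count from the separated molecules. The barrier of this step: 13.6 kcal/mol at M06-2X/def2-TZVP; 11.8 kcal/mol at ωB97M-V/def2-TZVP; the move, -1.8 kcal/mol. For that change the class's median is -0.4 kcal/mol over 99 steps computed alike; eight of ten lie between -1.3 kcal/mol and +0.2 kcal/mol; this step lies under the lower end of that span. Between M06-2X/def2-TZVP and ωB97M-V/def2-TZVP the class's median move is small, -0.4 kcal/mol: on a next step of this class computed alike it is the allowance that counts: 0.9 kcal/mol around the barrier at M06-2X/def2-TZVP with the median added, as in eight of ten or more of these steps. This step's own sum, 13.2 kcal/mol, misses its barrier at ωB97M-V/def2-TZVP by 1.4 kcal/mol: more than the allowance; taken as it is, the barrier at M06-2X/def2-TZVP misses that at ωB97M-V/def2-TZVP by 1.8 kcal/mol; this step is one of the 99 steps counted.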